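Notes to self on this hydroxyl shift. Start with the reactant, `C/C(O)=C(/N)C(C)O`, drawn with labels as `C/[C:6](O)=[C:1](/N)[CH:3](C)[OH:4]`. C6 carries a methyl group and a hydroxyl group and is double-bonded to C1. C1 carries the amino group and is single-bonded to C3. C3 has one hydrogen, a methyl group and the hydroxyl oxygen O4. In the product, `C[C:6](O)([OH:4])/[C:1](N)=[CH:3]/C`, O4 sits on C6, so C6 now bears two hydroxyl groups and a methyl group. The whole change written out is `C/[C:6](O)=[C:1](/N)[CH:3](C)[OH:4]>>C[C:6](O)([OH:4])/[C:1](N)=[CH:3]/C`.

Bond bookkeeping from the drawings: C6-O4 forms and C3-O4 breaks. C1-C6 drops to a single bond. C3-C1 rises to a double bond. O4, C3, C1 and C6 are the reacting atoms, and at the transition state they make a ring of four atoms.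

What would one expect from the structures alone? The forecaster reasoned that a thermal shift of this kind could not run as a smooth pericyclic event. It pictured instead an ion-pair-like migration, in which the hydroxyl group would leave with negative charge and the three carbons would become an allyl cation. The forecaster argued that the amino group on C1 and the hydroxyl group on C6 would stabilise that cation, and that the methyl groups would add to this, though it was probably mistaken about the amino group, which sits on the middle carbon of the allyl unit and cannot share the charge by resonance. It also thought that hydroxide as the leaving partner, with nothing around it to support charge separation, should keep the cost up. The forecaster reasoned that leaving should come before capture at the other end of the allyl unit. The forecaster judged reactant and product to be alike in stability, so the transition state was expected midway in the change. The forecaster thought the cation would not be stabilised enough to become a true intermediate, so a single pass through one transition state was expected.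

Conventions before any numbers: unless something else is named, an energy here is an electronic energy at B3LYP-D3(BJ)/def2-SVP in the gas phase, and a barrier is counted from the minimum at the reactant end of the path. Also, charges are IAO charges and bond orders are Wiberg bond orders in the IAO basis.

Now walk the path from the reactant end. The thing to watch is O4 between its two carbons, and the place to look is the middle of the stretch: at 50% of the stretch of the path in which the bonds change the electronic energy at B3LYP-D3(BJ)/def2-SVP in the gas phase is 56.2 kcal/mol above the minimum at the reactant end of the path, with C6-O4 at 2.23 Å (bond order 0.34), C3-O4 at 2.31 Å (0.22). Where is the top? The transition state lies at 43% of the stretch of the path in which the bonds change. On its position: the blind forecast that the transition state would be central holds: judged by how far the bond changes have come, the transition state is central.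

Which of the two bonds to O4 is ahead? As for the sequence, the forecast that C3-O4 would change before C6-O4 along the path holds: along the path C3-O4 changes before C6-O4.

Next, look at the product end of the stretch, where O4 has its new partner: at 99% of the stretch of the path in which the bonds change the electronic energy at B3LYP-D3(BJ)/def2-SVP in the gas phase is 16.4 kcal/mol above the minimum at the reactant end of the path, with C6-O4 at 1.53 Å (bond order 0.84), C3-O4 at 2.64 Å (0.03). The blind forecast that the path would run in one stage holds: along the path the bonds change in one stage.

Finally the height. For the climb the calculation gives a barrier in electronic energy above the minimum at the reactant end of the path at B3LYP-D3(BJ)/def2-SVP in the gas phase that comes to 57.5 kcal/mol. The single point on the same geometry yields a barrier in electronic energy above the minimum at the reactant end of the path at ωB97M-V/def2-TZVP//B3LYP-D3(BJ)/def2-SVP in the gas phase that comes to 57.7 kcal/mol. Concerning that height, the blind forecast of 42.0 kcal/mol for the barrier in electronic energy above the minimum at the reactant end of the path at B3LYP-D3(BJ)/def2-SVP in the gas phase came out 15.5 kcal/mol too low.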